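The exam question asks what "the barrier" of the step `COC(=O)[N-:6][N+:3](C)=[CH2:1].C1CC1[CH:9]=[CH2:5]>>COC(=O)[N:6]1[N:3](C)[CH2:1][C@@H:9](C2CC2)[CH2:5]1` is, given that one saddle point can be quoted as several numbers.

C1-C9 forms and N6-C5 forms. Of the drawn double bonds, C1-N3 drops to a single bond and C9-C5 drops to a single bond; each of these pairs of atoms stays joined. The step drawn here, read from left to right, is a 1,3-dipolar cycloaddition of an azomethine imine to an alkene. C1 is the methylene end of the azomethine imine, N6 carries the ester group and a formal negative charge, and N3 carries a methyl group and a formal positive charge. C9 bears the cyclopropyl group, and C5 is the methylene end of the alkene. The product is a five-membered ring with two adjacent nitrogen atoms. The transition state of this step has the exo shape.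

How high does that saddle point stand? In which kind of energy is the height given, and from which starting point is it counted?

Unless the sentence names something else, read every energy as electronic energy at ωB97M-V/def2-TZVP on geometries from B3LYP-D3(BJ)/def2-SVP in the gas phase and every barrier as measured from the separated molecules. The calculation gives this step a 10.1 kcal/mol barrier at ωB97M-V/def2-TZVP//B3LYP-D3(BJ)/def2-SVP in the gas phase, in electronic energy, above the separated molecules.

Where does the height stand once zero-point energy enters? The step then has an 11.5 kcal/mol barrier at ωB97M-V/def2-TZVP//B3LYP-D3(BJ)/def2-SVP in the gas phase, in electronic energy with zero-point energy, above the separated molecules. Enthalpy is the next kind, and with it the step has a 10.9 kcal/mol barrier at ωB97M-V/def2-TZVP//B3LYP-D3(BJ)/def2-SVP in the gas phase, in enthalpy, above the separated molecules. And in free energy? Here the step has a 24.3 kcal/mol barrier at ωB97M-V/def2-TZVP//B3LYP-D3(BJ)/def2-SVP in the gas phase, in free energy (harmonic, 1 atm), above the separated molecules. The low modes can be treated in a second way, which leaves the step with a 25.1 kcal/mol barrier at ωB97M-V/def2-TZVP//B3LYP-D3(BJ)/def2-SVP in the gas phase, in free energy (low modes after Grimme, 1 atm), above the separated molecules.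

The standard state is the reference at which a free energy is quoted: for dissolved molecules a fixed molar concentration, and for a gas a fixed pressure. On the molar reference, the harmonic treatment gives a 22.4 kcal/mol barrier at ωB97M-V/def2-TZVP//B3LYP-D3(BJ)/def2-SVP in the gas phase, in free energy (harmonic, 1 M), above the separated molecules. The same reference, with the low modes after Grimme, gives a 23.2 kcal/mol barrier at ωB97M-V/def2-TZVP//B3LYP-D3(BJ)/def2-SVP in the gas phase, in free energy (low modes after Grimme, 1 M), above the separated molecules.

From where else can the count begin? The two partners also have their complex, the minimum at the reactant end of the path. From that zero the step has a 15.9 kcal/mol barrier at ωB97M-V/def2-TZVP//B3LYP-D3(BJ)/def2-SVP in the gas phase, in electronic energy, above the complex of the two partners. Free energy from the same complex comes to a 19.4 kcal/mol barrier at ωB97M-V/def2-TZVP//B3LYP-D3(BJ)/def2-SVP in the gas phase, in free energy (harmonic, 1 atm), above the complex of the two partners. The molar reference, from that complex again, comes to a 19.4 kcal/mol barrier at ωB97M-V/def2-TZVP//B3LYP-D3(BJ)/def2-SVP in the gas phase, in free energy (harmonic, 1 M), above the complex of the two partners.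

Where does the step lead? The step has a -40.8 kcal/mol reaction energy at ωB97M-V/def2-TZVP//B3LYP-D3(BJ)/def2-SVP in the gas phase, in electronic energy, between the minima at the two ends of the path. It also shows a -36.7 kcal/mol reaction energy at B3LYP-D3(BJ)/def2-SVP in the gas phase, in electronic energy, between the minima at the two ends of the path.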